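A: The forecaster saw the structures, the bonds that change, the level and the medium. It saw no number from the calculation.

B: Which reaction was it looking at?

A: As drawn, the reaction is `O=[N+]([O-])c1cccc([C:8]2=[CH:1][C@@H:2]3[CH:11]=[CH:7][C@H:4]2[CH2:6][CH2:5]3)c1>>O=[N+]([O-])c1cccc(-[c:8]2[cH:1][cH:2][cH:11][cH:7][cH:4]2)c1.[CH2:6]=[CH2:5]`.

B: How do you classify it?

A: As drawn, from left to right, this step is a retro-Diels-Alder loss of an alkene from a bicyclooctadiene to an arene.

B: Read the reactant for me.

A: The six-membered ring runs through C8, C1, C2, C11, C7 and C4, with double bonds at C8 and C1 and at C11 and C7. A two-carbon bridge, C5 and C6, spans C2 and C4. The nitrophenyl group sits on C8, and C8 is joined to C4. Two bonds break, C2-C5 and C4-C6. C5 and C6 leave as an alkene, and the six ring carbons end as a benzene ring.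

B: How did the forecaster reason from there?

A: The forecaster reasoned that both bonds would stretch in one continuous event. It expected the new arene ring to supply the driving force.

B: And the cost of the step?

A: The forecaster argued that breaking two single bonds in the cage would set the barrier against that driving force. The aryl conjugation should trim the barrier slightly.

B: Did it treat the two bonds alike?

A: The forecaster mistakenly reasoned that the aryl group on C8 would conjugate with the C4 side, though that group's conjugation runs through C1 towards the C2 side. On that mistaken premise, it thought delocalised character would be stabilised better on the C4 side. It expected C4-C6 to be slightly longer than C2-C5 at the transition state. It also expected the driving force to spare the transition state very long separations.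

B: And the look of the transition state?

A: The forecaster judged that the transition state would be central, like neither the reactant nor the product.

B: Now the calculation. What are the starting lengths of the two bonds?

A: Charges are IAO charges and bond orders are Wiberg bond orders in the IAO basis, at B3LYP-D3(BJ)/def2-SVP. The path begins with C2-C5 measuring 1.57 Å at the reactant end of the path and C4-C6 measuring 1.57 Å.

B: What about C2-C5 at the saddle point?

A: The optimised structure has C2-C5 measuring 2.12 Å at the transition state. The forecast of 2.22 Å for C2-C5 is 0.10 Å longer than the calculated value and counts as a hit.

B: Then C4-C6?

A: The same structure has C4-C6 measuring 2.09 Å. The forecast of 2.30 Å for C4-C6 is 0.21 Å longer than the calculated value.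

B: Set the two side by side.

A: C2-C5 at the transition state, 2.12 Å, and C4-C6, 2.09 Å, are about the same.

B: What motion carries the structure over the saddle point?

A: The structure has a single imaginary frequency of 551i cm-1. Of the stretching of the two breaking bonds in the imaginary mode, C2-C5 makes up 48%. The path has a single stage, and along the path C2-C5 and C4-C6 change together. The calculation describes this with a synchronicity of 0.98 at the transition state.

B: What do the bond orders say?

A: The two breaking bonds appear as C2-C5 with a bond order of 0.46 at the transition state and C4-C6 with a bond order of 0.49. In the ring stand C2-C1 with a bond order of 1.22, C2-C11 with a bond order of 1.21 and C8-C4 with a bond order of 1.17. Beside them stand C4-C7 with a bond order of 1.21, C1-C8 with a bond order of 1.59 and C7-C11 with a bond order of 1.67. The departing pair is joined by C6-C5 with a bond order of 1.42.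

B: What charges do the departing carbons carry?

A: The calculation begins with -0.23 e on C6 at the reactant end of the path and -0.23 e on C5. The saddle point has -0.27 e on C6 at the transition state and -0.27 e on C5.

B: Where on the path does that put the saddle point?

A: C2-C5 stands at 51% of its change in bond order, and C4-C6 stands at 49% of its change in bond order. On average the two breaking bonds stand at 50% of their change in bond order. The blind forecast that the transition state would be central holds: the transition state is central.

B: That leaves the energy.

A: Unless something else is named, an energy here is a free energy (low modes after Grimme, 1 atm) at ωB97M-V/def2-TZVP on geometries from B3LYP-D3(BJ)/def2-SVP in the gas phase, and a barrier is counted from the minimum at the reactant end of the path. The whole step comes out with a -8.5 kcal/mol reaction energy in free energy (low modes after Grimme, 1 atm) between the minima at the two ends of the path at ωB97M-V/def2-TZVP//B3LYP-D3(BJ)/def2-SVP in the gas phase. The climb to the saddle point is a barrier of 32.5 kcal/mol in free energy (low modes after Grimme, 1 atm) above the minimum at the reactant end of the path at ωB97M-V/def2-TZVP//B3LYP-D3(BJ)/def2-SVP in the gas phase. The blind forecast of 34.0 kcal/mol for the barrier in free energy (low modes after Grimme, 1 atm) above the minimum at the reactant end of the path at ωB97M-V/def2-TZVP//B3LYP-D3(BJ)/def2-SVP in the gas phase lies 1.5 kcal/mol over the calculated value and counts as a hit.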